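Which bonds have to be made, and which have to change, in `C/[CH:5]=[CH:6]/[CH:8]=[CH:7]/C.CCOC[CH:2]=[O:1]>>CCOC[C@H:2]1[C@@H:5](C)[CH:6]=[CH:8][C@@H:7](C)[O:1]1`? Two bonds form, C5-C2 and C7-O1. C2-O1 drops to a single bond. C5-C6 and C8-C7 drop to single bonds, and C6-C8 rises to a double bond. The drawn product carries a ring of six atoms, with O1 bonded to both C2 and C7.

As drawn, from left to right, this step is a hetero-Diels-Alder reaction of a diene with a heterodienophile.

What has to be known next is where the structures come from. The saddle point is endo, with the reacting atoms in a ring of six atoms. It and the minima on both sides were optimised at B3LYP-D3(BJ)/def2-SVP, and every other level named here is a single point on those geometries. Two things are open: how high the saddle point stands, and how much that height depends on the level. The level is B3LYP-D3(BJ)/def2-SVP in the gas phase, the energies are given in electronic energy and a barrier is counted from the separated molecules, unless something else is named.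

How high, then, is the saddle point where it was located? The calculation finds a barrier that comes to 17.1 kcal/mol above the separated molecules, in electronic energy at B3LYP-D3(BJ)/def2-SVP in the gas phase. And what separates the two ends of the step? Between them lies a reaction energy that comes to -26.7 kcal/mol between the separate, relaxed molecules of the two sides, in electronic energy at B3LYP-D3(BJ)/def2-SVP in the gas phase.

A sceptic asks what one number is worth alone. Is the barrier the same number when only the basis set is changed? On those geometries the calculation yields a barrier that comes to 22.0 kcal/mol above the separated molecules, in electronic energy at B3LYP-D3(BJ)/def2-TZVP//B3LYP-D3(BJ)/def2-SVP in the gas phase. For the two ends it yields a reaction energy that comes to -18.8 kcal/mol between the separate, relaxed molecules of the two sides, in electronic energy at B3LYP-D3(BJ)/def2-TZVP//B3LYP-D3(BJ)/def2-SVP in the gas phase. With B3LYP-D3(BJ)/def2-SVP as the reference, B3LYP-D3(BJ)/def2-TZVP//B3LYP-D3(BJ)/def2-SVP gives a barrier, counted from the separated molecules, that is 4.9 kcal/mol higher, in electronic energy in the gas phase.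

And the other level of that family, which has a basis set of its own? On the same geometries it brings a barrier that comes to 27.3 kcal/mol above the separated molecules, in electronic energy at B3LYP/6-31G(d)//B3LYP-D3(BJ)/def2-SVP in the gas phase. The two ends stand apart by a reaction energy that comes to -17.1 kcal/mol between the separate, relaxed molecules of the two sides, in electronic energy at B3LYP/6-31G(d)//B3LYP-D3(BJ)/def2-SVP in the gas phase. With B3LYP-D3(BJ)/def2-SVP as the reference, B3LYP/6-31G(d)//B3LYP-D3(BJ)/def2-SVP gives a barrier, counted from the separated molecules, that is 10.2 kcal/mol higher, in electronic energy in the gas phase.

Two levels remain, both on a second functional, each with its own basis set. What does the first of them say? It brings a barrier that comes to 18.9 kcal/mol above the separated molecules, in electronic energy at M06-2X/6-31G(d)//B3LYP-D3(BJ)/def2-SVP in the gas phase, and for the two ends a reaction energy that comes to -34.0 kcal/mol between the separate, relaxed molecules of the two sides, in electronic energy at M06-2X/6-31G(d)//B3LYP-D3(BJ)/def2-SVP in the gas phase. With B3LYP-D3(BJ)/def2-SVP as the reference, M06-2X/6-31G(d)//B3LYP-D3(BJ)/def2-SVP gives a barrier, counted from the separated molecules, that is 1.8 kcal/mol higher, in electronic energy in the gas phase.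

What, finally, does the last level say? On those geometries it brings a barrier that comes to 21.4 kcal/mol above the separated molecules, in electronic energy at M06-2X/6-311+G(d,p)//B3LYP-D3(BJ)/def2-SVP in the gas phase. For the two ends it brings a reaction energy that comes to -29.2 kcal/mol between the separate, relaxed molecules of the two sides, in electronic energy at M06-2X/6-311+G(d,p)//B3LYP-D3(BJ)/def2-SVP in the gas phase. With B3LYP-D3(BJ)/def2-SVP as the reference, M06-2X/6-311+G(d,p)//B3LYP-D3(BJ)/def2-SVP gives a barrier, counted from the separated molecules, that is 4.3 kcal/mol higher, in electronic energy in the gas phase.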